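Two methoxy groups and a furan ring sit on or next to the reacting atoms of the step `CO[C:1]1=[C:3](OC)[C@@H:7](c2ccco2)[C:5]1=O>>CO[C:1](/[C:3](OC)=[CH:7]\c1ccco1)=[C:5]=O`. The reactant is a cyclobutenone, a four-membered carbon ring that holds one ketone and one carbon-carbon double bond. C1 and C3 are the two ends of that double bond, and each of them carries a methoxy group. C5 is the ketone carbon, bonded to C1 on one side and to C7 on the other. C7 links C5 to C3; it bears one hydrogen and the furan ring, attached through the furan carbon next to the ring oxygen, and it is the one stereocentre of the reactant.

The product is open-chained apart from the furan ring, with a ketene at one end. Reading the two structures atom by atom, one bond is lost outright and no new pair of atoms becomes bonded: C5-C7 breaks. The remaining ring bonds keep their partners and change their order. C5-C1 rises to a double bond, so that C5 is double-bonded to both C1 and its oxygen, which is the ketene unit. C3-C7 rises to a double bond, and C1-C3 drops to a single bond. Both methoxy groups stay where they were, on C1 and C3, and C7 keeps its hydrogen and its furan ring. The stereocentre is gone from the product, which instead has a defined alkene: the furan ring and C1 are drawn on the same side of C3-C7, and the methoxy group of C3 on the opposite side.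

Energies are electronic, at B3LYP-D3(BJ)/def2-SVP; the barrier is counted from the minimum at the reactant end of the path; each number in a solvent rests on single points at the gas-phase geometries and is set against the gas phase; 0.5 kcal/mol or less counts as about the same. The calculation gives the ring opening a barrier of 25.5 kcal/mol in the gas phase. With the conductor-like model, acetonitrile raises the barrier by 1.0 kcal/mol; toluene raises it by 0.6 kcal/mol. With SMD, acetonitrile raises the barrier by 1.2 kcal/mol; toluene raises it by 1.0 kcal/mol. Which of the two continuum models is used, the conductor-like one or SMD, moves the barrier by no more than 0.5 kcal/mol for either solvent. By charge is meant the IAO charge. The labelled atoms are C1, C3, C5 and C7, the ring carbons of the drawn reactant, and at them C5-C7 breaks, C5-C1 and C3-C7 rise to double bonds, and C1-C3 drops to a single bond. At the transition state the labelled atoms bear 0.11 e more charge, signs aside, than at the reactant end of the path. In every 100 steps computed alike whose labelled atoms bear over 0.10 e more charge, signs aside, at the transition state, acetonitrile in the conductor-like model lowers the barrier in 64, raises it in 15 and leaves it about the same in 21: this step belongs to the 15 with the higher barrier; in SMD acetonitrile raises this step's barrier.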